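The five-membered ring of `C[C@H:2]1[CH:7]=[C:9](C=O)[CH2:5][C:6]1=[O:3]` holds a ketone: C6 is the carbonyl carbon, with O3 as its oxygen. C6 is bonded to C2, which carries a methyl group, and to C5, a methylene carbon. C2 is bonded to C7, and C7 is joined by the ring double bond to C9. C9 carries an aldehyde group and is bonded to C5.

What changes in these bonds? C2-C6 and C5-C6 break, and C6 departs with O3 as carbon monoxide, `[C-]#[O+]`. C2-C7 and C9-C5 each rise to a double bond, and C7-C9 drops to a single bond. What remains is `C=C(C=O)/C=C\C`.

The step drawn here, read from left to right, is a cheletropic loss of carbon monoxide from a cyclic ketone to a diene.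

How high should the barrier be? The forecaster reasoned that the barrier should be paid for by two strong carbon-carbon sigma bonds, both largely broken in a single transition state. Carbon monoxide was thought to be a very stable fragment that would make the process feasible.

And where should the products end up? The forecaster reasoned that the two lost sigma bonds should roughly balance the new pi bond, the triple-bond character of the carbon-oxygen bond and the gained conjugation. It expected the electronic energy change to be uphill.

What height does the saddle point reach?

Energies are given in electronic energy at ωB97M-V/def2-TZVP//B3LYP-D3(BJ)/def2-SVP in the gas phase, unless something else is named, and a barrier is counted from the reactant at its lowest located minimum. For this step, the calculation finds a barrier of 58.2 kcal/mol in electronic energy above the reactant at its lowest located minimum at ωB97M-V/def2-TZVP//B3LYP-D3(BJ)/def2-SVP in the gas phase. The blind forecast of 52.0 kcal/mol for the barrier in electronic energy above the reactant at its lowest located minimum at ωB97M-V/def2-TZVP//B3LYP-D3(BJ)/def2-SVP in the gas phase came out 6.2 kcal/mol too low.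

Where do the separated products stand? Their computed balance against the reactant is a reaction energy of 26.5 kcal/mol in electronic energy between the separate, relaxed molecules of the two sides at ωB97M-V/def2-TZVP//B3LYP-D3(BJ)/def2-SVP in the gas phase. The blind forecast of 8.0 kcal/mol for the reaction energy in electronic energy between the separate, relaxed molecules of the two sides at ωB97M-V/def2-TZVP//B3LYP-D3(BJ)/def2-SVP in the gas phase came out 18.5 kcal/mol too low.

From where is the climb counted? The barrier just given starts from the reactant at its lowest located minimum. The path itself has a minimum of its own at its reactant end. The same saddle point also has a barrier of 55.5 kcal/mol in electronic energy above the minimum at the reactant end of the path at ωB97M-V/def2-TZVP//B3LYP-D3(BJ)/def2-SVP in the gas phase.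

What does the choice of level do? The geometries stay fixed while the method for the energy is exchanged. The barrier in electronic energy above the reactant at its lowest located minimum in the gas phase, always with the saddle point and the minima on both sides as optimised at B3LYP-D3(BJ)/def2-SVP, comes to 54.9 kcal/mol at B3LYP-D3(BJ)/def2-SVP, 54.3 kcal/mol at B3LYP/6-31G(d), 51.6 kcal/mol at B3LYP-D3(BJ)/def2-TZVP, 56.8 kcal/mol at M06-2X/6-31G(d) and 58.2 kcal/mol at ωB97M-V/def2-TZVP.

Each of these can also be set against the level of the geometry itself. Set against B3LYP-D3(BJ)/def2-SVP, B3LYP/6-31G(d)//B3LYP-D3(BJ)/def2-SVP moves the barrier, counted from the reactant at its lowest located minimum, by 0.6 kcal/mol, which counts as about the same, both in electronic energy in the gas phase. Next, set against B3LYP-D3(BJ)/def2-SVP, B3LYP-D3(BJ)/def2-TZVP//B3LYP-D3(BJ)/def2-SVP lowers the barrier, counted from the reactant at its lowest located minimum, by 3.4 kcal/mol, both in electronic energy in the gas phase. Third, set against B3LYP-D3(BJ)/def2-SVP, M06-2X/6-31G(d)//B3LYP-D3(BJ)/def2-SVP raises the barrier, counted from the reactant at its lowest located minimum, by 1.8 kcal/mol, both in electronic energy in the gas phase.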